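`COc1ccc([C:9]#[N+:2][S-:4])cc1.C[C:1]1=[CH:5]C1`

Which bonds have to be made, and which broken, among C9, N2, S4, C1 and C5 in `COc1ccc([C:9]#[N+:2][S-:4])cc1.C[C:1]1=[CH:5]C1>>COc1ccc([C:9]2=[N:2][S:4][C@@:1]3(C)C[C@@H:5]23)cc1`?

The step drawn here, read from left to right, is a 1,3-dipolar cycloaddition of a nitrile sulfide to an alkene.

What does each molecule bring? The left-hand molecule carries a chain of three atoms: C9, N2 and S4. C9 is bonded to a benzene ring and joined to N2 by a triple bond. N2 bears a positive formal charge, and S4, bonded to N2 alone, bears a negative one. On the benzene ring, a methoxy group stands para to C9.

The right-hand molecule is a three-membered carbon ring with a double bond between C1 and C5. C1 bears a methyl group and C5 bears one hydrogen. The third ring atom, which carries no label, is a methylene carbon bonded to both.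

Which bonds change? Two bonds form. C9-C5 forms between the carbon end of the chain and the hydrogen-bearing ring carbon, and S4-C1 forms between the sulfur end and the methyl-bearing ring carbon. C9-N2 drops to a double bond, and C5-C1 drops to a single bond. No bond breaks: N2 and S4 stay bonded, and the methylene carbon keeps its bonds to C1 and C5.

What is new in the product? A five-membered ring runs through C9, N2, S4, C1 and C5, and it shares the C5-C1 bond with the three-membered ring. C1 now bears S4, and C5 now bears C9. The formal charges on N2 and S4 are gone.

B3LYP-D3(BJ)/def2-SVP, gas phase, for energies, geometries and harmonic frequencies alike; in this class two molecules meet at the saddle point, and both barriers count from the separated molecules. Added here is the change in zero-point energy, the energy that a molecule's vibrations keep even at absolute zero. 2.0 kcal/mol in electronic energy, 2.8 kcal/mol with zero-point energy: a correction of +0.8 kcal/mol. 491 reactions of the class are counted: their median correction is +1.0 kcal/mol, and four of five run from +0.7 kcal/mol to +1.3 kcal/mol. A margin of 0.3 kcal/mol around the electronic barrier plus 1.0 kcal/mol took in at least four in five of these reactions: keep it for a further reaction. Here: 2.0 kcal/mol plus 1.0 kcal/mol makes 3.0 kcal/mol, against 2.8 kcal/mol computed: 0.2 kcal/mol apart, inside the margin.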